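Let me read the drawing before anything else. The dimethoxymethyl reaction is `Br[c:9]1o[cH:6][cH:2][cH:3]1.COC(OC)[CH:8]=[O:1]>>COC(OC)[C@H:8]1[C@H:6]2O[C@:9](Br)([CH:3]=[CH:2]2)[O:1]1`, and the difluoromethyl reaction is `Br[c:9]1o[cH:6][cH:2][cH:3]1.FC(F)[CH:8]=[O:1]>>FC(F)[C@@H:8]1[C@@H:6]2O[C@@:9](Br)([CH:3]=[CH:2]2)[O:1]1`. The bromofuran `Br[c:9]1[cH:3][cH:2][cH:6]o1` is common to both. I see bromine on C9 and hydrogen on C6. Those two carbons flank the ring oxygen. The aldehyde supplies C8 and O1. I commit to the bonds now: C6-C8 forms and C9-O1 forms. The ring oxygen ends up as a bridge in a bicyclic product.

Now the one change. It is the group on C8: dimethoxymethyl in one member, difluoromethyl in the other. C8 gains a bond in this step. The varied group sits directly on a reacting atom.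

What would a forecaster make of that from the structures alone? The forecaster reasoned that two fluorines on the carbon next to the carbonyl would pull density from C8 and make it more electrophilic. The forecaster expected the dimethoxymethyl group to activate the carbonyl more weakly, since oxygen should pull less hard than fluorine and, it mistakenly supposed, the methoxy oxygens could donate back a little, though a saturated carbon keeps their lone pairs out of conjugation with the carbonyl. It expected the compact difluoromethyl group to interfere less than the dimethoxymethyl group with its two methyls. The forecaster concluded that the difluoromethyl member should have the lower barrier, and it guessed a figure for the gap.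

The setting, unless another is named: electronic energy, ωB97M-V/def2-TZVP//B3LYP-D3(BJ)/def2-SVP, the gas phase, with a barrier measured from the separated molecules. The members are compared by their exo transition states, and the endo ones are left out. On the direction: the blind forecast that the difluoromethyl member would have the lower barrier holds: the barrier in electronic energy above the separated molecules at ωB97M-V/def2-TZVP//B3LYP-D3(BJ)/def2-SVP in the gas phase for the dimethoxymethyl member, 20.4 kcal/mol, is higher than that for the difluoromethyl member, 17.8 kcal/mol. The blind forecast of 3.0 kcal/mol for the gap by which the difluoromethyl member would lie below the other, both barriers taken in electronic energy above the separated molecules at ωB97M-V/def2-TZVP//B3LYP-D3(BJ)/def2-SVP in the gas phase, came out 0.4 kcal/mol too large, which counts as a hit. Stated from one member to the other, the barrier in electronic energy above the separated molecules at ωB97M-V/def2-TZVP//B3LYP-D3(BJ)/def2-SVP in the gas phase of the dimethoxymethyl member lies 2.6 kcal/mol above that of the difluoromethyl member.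

Now I look inside each transition state. Charges are IAO charges and bond orders are Wiberg bond orders in the IAO basis, at B3LYP-D3(BJ)/def2-SVP. The changed group stands on C8. The bonds to ask about are C6-C8 and then C9-O1. I begin with the dimethoxymethyl member: at the transition state of the dimethoxymethyl member, C9-O1 is less advanced than C6-C8. Then the difluoromethyl member: at the transition state of the difluoromethyl member, C9-O1 is less advanced than C6-C8.

What about the distances and charges at the reacting atoms? The two members are about the same in the C6-C8 distance, the C9-O1 distance, the charge on C6, the charge on C9, the charge on C8 and the charge on O1, all at the transition state. I note that and move on. Where on the path do these saddle points stand? The transition state is central in both members.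

Where does the step end? The product is `COC(OC)[C@@H:8]1[O:1][C@@:9]2(Br)[CH:3]=[CH:2][C@@H:6]1O2` for the dimethoxymethyl member and `FC(F)[C@H:8]1[O:1][C@:9]2(Br)[CH:3]=[CH:2][C@H:6]1O2` for the difluoromethyl member. C8-O1 drops to a single bond. C2-C3 rises to a double bond. C6-C2 and C3-C9 each drop to a single bond. On the energy of the whole step, the reaction energy in electronic energy between the separate, relaxed molecules of the two sides at ωB97M-V/def2-TZVP//B3LYP-D3(BJ)/def2-SVP in the gas phase for the dimethoxymethyl member, -5.0 kcal/mol, is higher than that for the difluoromethyl member, -6.5 kcal/mol.

What about the barriers at the level used for the geometries? The barrier in electronic energy above the separated molecules at B3LYP-D3(BJ)/def2-SVP in the gas phase for the difluoromethyl member, 15.5 kcal/mol, is lower than that for the dimethoxymethyl member, 18.7 kcal/mol.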